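I read the drawing before anything else. `C[N:8]([C@@H](c1ccccc1)[C@H]1CO[C@@H](CC)OC1)C.[CH3:4][Br:3]>>O1[C@H](OC[C@@H]([C@@H]([N+:8]([CH3:4])(C)C)c2ccccc2)C1)CC.[Br-:3]` On the left, N8 carries two methyl groups and one further carbon. That carbon also bears a phenyl group and a ring carbon. The ring holds six atoms, two of them oxygen. C4 carries three hydrogens and Br3. On the right, N8 carries four carbons and a formal positive charge, and Br3 stands alone as bromide. So N8-C4 forms and C4-Br3 breaks. The change drawn is a displacement of halide from an alkyl halide by a tertiary amine.

Now I take the one saddle point between these two sides and ask how many numbers it carries. How high is it? In which kind of energy do I quote it? From which zero do I count? I fix my convention now: energies are gas-phase electronic energy, measured from the separated molecules, except where stated. A neural network potential named OrbMol v2 supplied the structures and energies. For this step I write down a barrier that comes to 23.7 kcal/mol above the isolated molecules, in electronic energy. A single initial conformer stands behind the barrier.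

Next I change the kind of energy. In the treatment of low modes after Grimme, each vibration's entropy lies between that of a harmonic oscillator and that of a free rotor, a softer vibration lying closer to the rotor, while zero-point energy and enthalpy stay harmonic. With that treatment I now quote a barrier that comes to 37.9 kcal/mol above the separated molecules, in free energy (low modes treated after Grimme, at 298 K and 1 atm). I note the shift between the two kinds: the barrier counted from the separated molecules climbs by 14.2 kcal/mol as free energy takes the place of electronic energy.

Now the zero. Two partners offer two zeros: the molecules apart, or the pair they form. What happens to the number when I move it? Back in electronic energy, I write a barrier that comes to 29.4 kcal/mol above the complex of both partners, in electronic energy. The electronic barrier is 5.7 kcal/mol higher from the complex of both partners than from the isolated molecules. In free energy, the same move gives a barrier that comes to 32.0 kcal/mol above the complex of the two partners, in free energy. The potential was trained to match ωB97M-V with def2-TZVPD.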